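The bonds to be made and altered, each between labelled atoms, are those of the reaction as drawn: `COC(=O)[C:7](C)=[C:9]=O.C1C[CH:5]=[CH:3]1>>COC(=O)[C@:7]1(C)[C:9](=O)[C@H:3]2CC[C@@H:5]12`. As drawn, from left to right, this step is a [2+2] cycloaddition of a ketene with an alkene to a cyclobutanone.

Two bonds form, C7-C5 and C9-C3. C7-C9 drops to a single bond, and C3-C5 drops to a single bond. The ketene, `COC(=O)[C:7](C)=[C:9]=O`, has a reacting part of three atoms in a row: C7 is doubly bonded to C9, and C9 is doubly bonded to its oxygen. C9 bears no hydrogen and no carbon group of its own. C7 bears no hydrogen either; beside C9 it carries a methyl group and a methyl ester group, the latter joined to C7 through its carbonyl carbon. The alkene, `C1C[CH:5]=[CH:3]1`, is cyclobutene, a ring of four carbons in which C3 and C5 are the doubly bonded pair and two methylene carbons complete the ring. C3 and C5 each bear one hydrogen and each is bonded to one of the methylene carbons. The pairing in the drawn product is specific: the methyl-bearing and ester-bearing C7 goes to C5, and the oxygen-bearing C9 goes to C3.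

The product, `COC(=O)[C@:7]1(C)[C:9](=O)[C@H:3]2CC[C@H:5]21`, has a new four-membered ring of C7, C9, C3 and C5, which shares the C3-C5 bond with the ring of the cyclobutene. C7 is now a carbon with four carbon neighbours, C9 is a ketone carbon standing between C7 and C3, and C3 and C5 each keep their hydrogen. The drawing defines the configuration at C7, C3 and C5.

Electronic energies in the gas phase, barriers from the separated molecules; both levels on geometries from B3LYP-D3(BJ)/def2-SVP. +6.2 kcal/mol: by so much this step's barrier moves from B3LYP-D3(BJ)/def2-SVP, 14.2 kcal/mol, to ωB97M-V/def2-TZVP, 20.4 kcal/mol. Over 86 steps of the class, computed alike, that change has a median of +5.5 kcal/mol; its middle eight tenths run from +4.8 kcal/mol to +6.7 kcal/mol: this step lies inside that span. For a next step of this class computed alike: add the class's median to the barrier at B3LYP-D3(BJ)/def2-SVP and allow for 1.2 kcal/mol: so near the sum came to the barrier at ωB97M-V/def2-TZVP in eight of ten or more of these steps. For this step too the sum came within the allowance: 19.7 kcal/mol, 0.7 kcal/mol from its barrier at ωB97M-V/def2-TZVP.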